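We start with what sits on the reacting atoms in the drawing: `COC(=O)C[C:5]#[N+:6][S-:2].COC(=O)[CH:8]=[CH2:9]>>COC(=O)C[C:5]1=[N:6][S:2][C@@H:8](C(=O)OC)[CH2:9]1`. On the left, C5 carries a methylene group that leads on to an ester group, and a triple bond joins it to N6, which holds S2 at the end of the chain. N6 has a formal plus charge and S2 a formal minus charge. In the other molecule C8 bears an ester group and C9 is a plain methylene end. As drawn, from left to right, this step is a 1,3-dipolar cycloaddition of a nitrile sulfide to an alkene. Partner A is `COC(=O)C[C:5]#[N+:6][S-:2]`, which bears S2, C5 and N6, and partner B is `[CH2:9]=[CH:8]C(=O)OC`, which bears C8 and C9.

Let us mark up the board. Two bonds form, C5-C9 and S2-C8. C9-C8 drops to a single bond, and C5-N6 goes from the drawn triple bond to a double bond. The product as drawn holds a ring of five atoms.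

What should we make of the two ends of each partner? The forecaster reasoned that C9 should be the most electrophilic carbon of the alkene. It expected S2-C8 to be slowed by the ester group on C8. The forecaster judged that the large and diffuse sulfur could form a useful partial bond at a long distance. The forecaster concluded that C5-C9 should be further along than S2-C8 at the transition state, and that S2-C8 would be the longer of the two. The forecaster thought that a fragile dipole of high energy would add readily to the alkene.

Now we go to the saddle point and ask how long the forming bonds are. The optimised structure has lengths of 2.21 Å for C5-C9 and 2.83 Å for S2-C8 at the transition state. The forecast of 2.20 Å for C5-C9 is 0.01 Å shorter than the calculated value and counts as a hit. At the sulfur end, the forecast of 2.55 Å for S2-C8 is 0.28 Å shorter than the calculated value. For scale, the calculation has C5-C9 at 1.52 Å at the product end of the path and S2-C8 at 1.88 Å.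

We need a yardstick next: charges are IAO charges and bond orders are Wiberg bond orders in the IAO basis, at B3LYP-D3(BJ)/def2-SVP. How far has each bond come? C5-C9 stands at 29% of its change in bond order at the transition state, and S2-C8 stands at 21% of its change in bond order. The blind forecast that C5-C9 would be further along than S2-C8 at the transition state has the numbers leaning in its favour: they put C5-C9 ahead, though not by enough on every measure for a firm call. The old multiple bonds show a bond order of 1.62 for C9-C8 at the transition state and a bond order of 2.17 for C5-N6. On average the two forming bonds stand at 25% of their change in bond order, and the transition state is early. Along the path the bonds change in one stage.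

Which partner gives electrons? Partner A has given up 0.08 e of charge at the transition state, and partner B has taken up 0.08 e of charge at the transition state. At sulfur we read S2 with a charge of -0.13 e at the reactant end of the path and S2 with a charge of 0.04 e at the transition state. The frontier orbitals speak to the same question: the gap from the HOMO of partner A to the LUMO of partner B at B3LYP-D3(BJ)/def2-SVP, 4.4 eV, is smaller than the gap from the HOMO of partner B to the LUMO of partner A at B3LYP-D3(BJ)/def2-SVP, 7.0 eV.

Now we turn to energies. Unless something else is named, an energy here is an electronic energy at B3LYP-D3(BJ)/def2-TZVP on geometries from B3LYP-D3(BJ)/def2-SVP in the gas phase, and a barrier is counted from the complex of the two partners. What does it cost to bend each partner into shape? The electronic distortion energy of partner B at B3LYP-D3(BJ)/def2-SVP in the gas phase, 3.7 kcal/mol, is smaller than that of partner A, 14.6 kcal/mol. Beside these costs we write an electronic interaction energy of -20.6 kcal/mol between the two distorted partners at the transition state at B3LYP-D3(BJ)/def2-SVP in the gas phase.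

How high is the climb? The calculation arrives at a 9.3 kcal/mol barrier in electronic energy above the complex of the two partners at B3LYP-D3(BJ)/def2-TZVP//B3LYP-D3(BJ)/def2-SVP in the gas phase. As to the climb, the blind forecast of 11.0 kcal/mol for the barrier in electronic energy above the complex of the two partners at B3LYP-D3(BJ)/def2-TZVP//B3LYP-D3(BJ)/def2-SVP in the gas phase lies 1.7 kcal/mol over the calculated value and counts as a hit.

Where does the step end? We land at a reaction energy of -35.3 kcal/mol in electronic energy between the minima at the two ends of the path at B3LYP-D3(BJ)/def2-TZVP//B3LYP-D3(BJ)/def2-SVP in the gas phase. For steps of this kind the more reliable ωB97M-V/def2-TZVP puts the reaction energy about 11 kcal/mol lower than B3LYP-D3(BJ)/def2-TZVP does, which would make it about -46 kcal/mol for this step.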